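The bonds to be made and broken are named by the labels of the reaction `C=[CH:6][C:8](N)=O.N[NH:9]N>>N[CH:8]=O.C=[CH:6][N:9](N)N`. In this step, as in every member of its class, a carbon-hydrogen bond forms, a carbon-nitrogen bond forms, a carbon-carbon bond breaks and a hydrogen-nitrogen bond breaks; the members are steps that start from two molecules, all from a public data set and recomputed here. The sorting looks at the changing bonds and at which of them share an atom, at nothing beyond in the molecules; the members hold up to 10 non-hydrogen atoms. One reactant, `C=[CH:6][C:8](N)=O`, is acrylamide, a chain of three carbons: a terminal methylene carbon is double-bonded to C6, which carries one hydrogen and is singly bonded to the carbonyl carbon C8, and C8 bears the oxygen and an amino group. The other reactant, `N[NH:9]N`, is triazane, an unbranched chain of three nitrogens, with N9 as its central atom carrying H9 and two amino groups. Between these two molecules, N9-H9 breaks and H9-C8 forms, while C8-C6, the single bond joining the carbonyl carbon to the alkene, breaks and N9-C6 forms. At the saddle point the reacting atoms C6, C8, H9 and N9 form a ring of four atoms. C8 now bears the former H9 beside its oxygen and amino group, which makes `NC=O`, formamide. N9 now bears the vinyl group in place of H9, which makes `C=CN(N)N`. Electronic energies in the gas phase, barriers from the separated molecules; both levels on geometries from B3LYP-D3(BJ)/def2-SVP. This step's barrier reads 70.6 kcal/mol at B3LYP/def2-SVP and 64.9 kcal/mol at B3LYP-D3(BJ)/def2-SVP, a move by -5.7 kcal/mol. Of its class 90 steps are computed alike: for them that move has a median of -6.2 kcal/mol, and eight of ten lie between -7.7 kcal/mol and -4.5 kcal/mol: this step lies inside that span. What carries over to a next step computed alike is the barrier at B3LYP/def2-SVP plus the class's median, with an allowance of 1.7 kcal/mol, as an estimate of the barrier at B3LYP-D3(BJ)/def2-SVP: eight of ten or more of the counted steps lay inside. If nothing is added, this step's barrier at B3LYP/def2-SVP is 5.7 kcal/mol off the one at B3LYP-D3(BJ)/def2-SVP; the class's median added gives a sum of 64.4 kcal/mol, 0.5 kcal/mol away: within the allowance. The 90 steps counted include this step.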